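Put yourself where the forecaster stood. You are handed two structures, the bonds that change, the level and the medium. You get nothing from the calculation: no energy, no length, no charge. Here is the step as drawn: `C1CC1[N+:6](=[CH2:3])[O-:8].Brc1ccc([C:4]#[CH:2])cc1>>Brc1ccc([C:4]2=[CH:2][CH2:3][N:6](C3CC3)[O:8]2)cc1`.

As drawn, from left to right, this step is a 1,3-dipolar cycloaddition of a nitrone to an alkyne.

Partner A is `[CH2:3]=[N+:6]([O-:8])C1CC1`, which bears C3, N6 and O8, and partner B is `[CH:2]#[C:4]c1ccc(Br)cc1`, which bears C2 and C4.

Read the drawing from left to right. Two bonds form, C3-C2 and O8-C4, and a five-membered ring closes through C3, N6, O8, C4 and C2. C2-C4 is triple in partner B and double in the product, and C3-N6 is double in partner A and single in the product. C3 is a methylene end and C2 is the terminal alkyne carbon. The bromophenyl group stays on C4, and the cyclopropyl group stays on N6.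

What can you reason from that alone? The forecaster reasoned that two carbon atoms should share strong orbital overlap. It expected C3-C2 to be the more advanced and shorter bond at the transition state. The forecaster judged the aryl-bearing C4 to be the more encumbered alkyne carbon and, probably mistakenly, the more electron-rich one, which in an arylacetylene is usually the terminal carbon. In the forecaster's view, O8-C4 should therefore lag and stay the longer bond.

What about the look of the transition state as a whole? The forecaster thought the nitrone highly reactive and the alkyne activated. It concluded that the ring closure should be exothermic. The transition state should then come early, with both forming bonds still long and the alkyne only slightly bent.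

And the barrier? The forecaster reasoned that the bromine on the ring would lower the alkyne orbitals a little and nudge the barrier down. It guessed a figure for that barrier, counted from the complex of the two partners.

Now open the calculation. The saddle point carries a single imaginary frequency of 405i cm-1, and the path has a single stage.

Take the carbon end of the new ring to begin with. The optimised structure has a C3-C2 distance of 2.07 Å at the transition state. The forecast of 2.18 Å for C3-C2 is 0.11 Å longer than the calculated value and counts as a hit.

Now the oxygen end, where the saddle point shows an O8-C4 distance of 2.33 Å. The forecast of 2.38 Å for O8-C4 is 0.05 Å longer than the calculated value and counts as a hit.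

Where do these two bonds finish? The path ends with a C3-C2 distance of 1.50 Å at the product end of the path and an O8-C4 distance of 1.37 Å.

A word on the yardstick for what comes next: charges are IAO charges and bond orders are Wiberg bond orders in the IAO basis, at B3LYP-D3(BJ)/def2-SVP. How far have the new bonds come? In the calculation the saddle point has C3-C2 with a bond order of 0.41 at the transition state and O8-C4 with a bond order of 0.22. The bonds of the partners stand with C3-N6 with a bond order of 1.35, C2-C4 with a bond order of 2.44 and N6-O8 with a bond order of 1.26. C3-C2 has covered 40% of the way to its product bond order, and O8-C4 has covered 21% of the way to its product bond order. On average the two forming bonds stand at 30% of their change in bond order. The blind forecast that the transition state would be early holds: this is an early transition state.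

Does charge move between the partners at this point? Partner A has given up 0.05 e of charge at the transition state, and partner B has taken up 0.05 e of charge at the transition state.

That leaves the energy. Here the level is ωB97M-V/def2-TZVP//B3LYP-D3(BJ)/def2-SVP in the gas phase, energies are told in electronic energy and a barrier is measured from the complex of the two partners, save where something else is named.

What does it cost to bend the two partners into their saddle-point shapes, and what do you get back from their contact? The 11.5 kcal/mol of electronic energy to distort partner A, the 9.0 kcal/mol of electronic energy to distort partner B and the electronic interaction energy of -13.7 kcal/mol between them add up to the barrier of 6.8 kcal/mol in electronic energy above the separated molecules at B3LYP-D3(BJ)/def2-SVP in the gas phase.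

Start the count at the complex of the two partners, and you meet a 14.1 kcal/mol barrier in electronic energy above the complex of the two partners at B3LYP-D3(BJ)/def2-SVP in the gas phase.

Keep basis-set superposition in mind: with a double-zeta basis, partners that sit close use each other's basis functions, so the complex and the saddle point both come out a few kcal/mol too low relative to the separated molecules.

Which frontier orbitals of the two partners face each other across the narrower gap? The gap from the HOMO of partner A to the LUMO of partner B at B3LYP-D3(BJ)/def2-SVP, 4.8 eV, is smaller than the gap from the HOMO of partner B to the LUMO of partner A at B3LYP-D3(BJ)/def2-SVP, 5.8 eV.

Finally, the climb itself comes out as an 18.0 kcal/mol barrier in electronic energy above the complex of the two partners at ωB97M-V/def2-TZVP//B3LYP-D3(BJ)/def2-SVP in the gas phase. The blind forecast of 14.5 kcal/mol for the barrier in electronic energy above the complex of the two partners at ωB97M-V/def2-TZVP//B3LYP-D3(BJ)/def2-SVP in the gas phase lies 3.5 kcal/mol under the calculated value.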